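`F/[CH:5]=[CH:8]/[CH:3]=[CH2:1].c1coc([CH:6]=[O:9])n1`

The structures as drawn place a fluorine on C5, at one end of the four-carbon chain of the diene, while C1 at the other end is a methylene end. In the partner, the carbonyl carbon C6 bears a hydrogen and the oxazole ring, and O9 is the carbonyl oxygen. The step as drawn is `F/[CH:5]=[CH:8]/[CH:3]=[CH2:1].c1coc([CH:6]=[O:9])n1>>F[C@H:5]1[CH:8]=[CH:3][CH2:1][O:9][C@@H:6]1c1ncco1`. The step drawn here, read from left to right, is a hetero-Diels-Alder reaction of a diene with a heterodienophile. Reading across the arrow, C5-C6 forms and C1-O9 forms, so the fluorine and the oxazole ring end up on neighbouring carbons in the product. C8-C3 rises to a double bond, C5-C8 and C3-C1 drop to single bonds, and C6-O9 drops to a single bond.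

At the saddle point the reacting atoms form a ring of six atoms, and the arrangement is exo. The saddle point and the minima on both sides were optimised at B3LYP-D3(BJ)/def2-SVP, and every other level here is a single point on those geometries. Two questions stay open. How high does the barrier stand at each level? How far does the number differ when the geometries stay and the level changes? The setting, unless another is named: electronic energy, B3LYP-D3(BJ)/def2-SVP, the gas phase, with a barrier measured from the separated molecules.

Begin with the three levels that share one basis set. From B3LYP-D3(BJ)/def2-SVP to B3LYP/6-31G(d)//B3LYP-D3(BJ)/def2-SVP the barrier, counted from the separated molecules, rises by 7.1 kcal/mol; both barriers are in electronic energy in the gas phase. Second in that group, from B3LYP-D3(BJ)/def2-SVP to B3LYP-D3(BJ)/6-31G(d)//B3LYP-D3(BJ)/def2-SVP the barrier, counted from the separated molecules, moves by 0.7 kcal/mol: the two values count as about the same; both barriers are in electronic energy in the gas phase. For the third of the three, from B3LYP-D3(BJ)/def2-SVP to M06-2X/6-31G(d)//B3LYP-D3(BJ)/def2-SVP the barrier, counted from the separated molecules, rises by 1.7 kcal/mol; both barriers are in electronic energy in the gas phase. Two levels remain, and they share another basis set. Within this pair, from B3LYP-D3(BJ)/def2-SVP to PBE0-D3(BJ)/def2-TZVP//B3LYP-D3(BJ)/def2-SVP the barrier, counted from the separated molecules, rises by 1.2 kcal/mol; both barriers are in electronic energy in the gas phase. For the other member of the pair, from B3LYP-D3(BJ)/def2-SVP to ωB97M-V/def2-TZVP//B3LYP-D3(BJ)/def2-SVP the barrier, counted from the separated molecules, rises by 5.9 kcal/mol; both barriers are in electronic energy in the gas phase.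

Now the barriers themselves, in the same order of levels, with the level of the geometries at the head. One set of structures, the saddle point and the minima on both sides as optimised at B3LYP-D3(BJ)/def2-SVP, gives a barrier in electronic energy above the separated molecules in the gas phase of 20.0 kcal/mol at B3LYP-D3(BJ)/def2-SVP, 27.1 kcal/mol at B3LYP/6-31G(d), 19.3 kcal/mol at B3LYP-D3(BJ)/6-31G(d), 21.7 kcal/mol at M06-2X/6-31G(d), 21.2 kcal/mol at PBE0-D3(BJ)/def2-TZVP and 25.9 kcal/mol at ωB97M-V/def2-TZVP.

What energy separates the two ends of the step? The list opens with a -24.4 kcal/mol reaction energy at B3LYP-D3(BJ)/def2-SVP in the gas phase, in electronic energy, between the separate, relaxed molecules of the two sides. Among the levels sharing one basis set, the calculation yields a -17.5 kcal/mol reaction energy at B3LYP/6-31G(d)//B3LYP-D3(BJ)/def2-SVP in the gas phase, in electronic energy, between the separate, relaxed molecules of the two sides. Beside it stands a -24.4 kcal/mol reaction energy at B3LYP-D3(BJ)/6-31G(d)//B3LYP-D3(BJ)/def2-SVP in the gas phase, in electronic energy, between the separate, relaxed molecules of the two sides. That group closes with a -32.3 kcal/mol reaction energy at M06-2X/6-31G(d)//B3LYP-D3(BJ)/def2-SVP in the gas phase, in electronic energy, between the separate, relaxed molecules of the two sides. The remaining pair brings a -28.0 kcal/mol reaction energy at PBE0-D3(BJ)/def2-TZVP//B3LYP-D3(BJ)/def2-SVP in the gas phase, in electronic energy, between the separate, relaxed molecules of the two sides and a -27.8 kcal/mol reaction energy at ωB97M-V/def2-TZVP//B3LYP-D3(BJ)/def2-SVP in the gas phase, in electronic energy, between the separate, relaxed molecules of the two sides.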